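`CS(=O)(=O)/[CH:8]=[CH:2]/[CH:7]=[CH2:3].N#C/[CH:5]=[CH:4]/C#N>>CS(=O)(=O)[C@H:8]1[CH:2]=[CH:7][CH2:3][C@@H:5](C#N)[C@@H:4]1C#N`

`C/[CH:8]=[CH:2]/[CH:7]=[CH2:3].N#C/[CH:5]=[CH:4]/C#N>>C[C@H:8]1[CH:2]=[CH:7][CH2:3][C@@H:5](C#N)[C@@H:4]1C#N`

The pair shown is made of two reactions of a single class: each time, from left to right as drawn, a Diels-Alder reaction.

In both reactions, one molecule on the left-hand side is the same alkene, whose carbons C5 and C4 each carry a cyano group. Its partner on that side is in both cases an open chain of four carbons, C8, C2, C7 and C3, with double bonds between C8 and C2 and between C7 and C3. The right-hand side of each reaction holds a single molecule, a six-membered carbon ring with the ring atoms C8, C2, C7, C3, C5 and C4. Two bonds form that the left-hand side lacks: C3-C5 and C8-C4. C2-C8, C3-C7 and C5-C4 each drop to a single bond, and C7-C2 rises to a double bond, the one double bond of the ring. The changed group stands on C8: a methylsulfonyl group, bonded through sulfur, in the methylsulfonyl member and a methyl group in the methyl member. On the left-hand side, C8 is the chain atom double-bonded to C2. On the right-hand side, C8 is a ring atom bonded to C2 and C4. The group thus sits directly on an atom whose bonds change, and on the right-hand side it stands next to C4, which bears a cyano group.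

What is compared throughout is the electronic reaction energy in the gas phase; a reaction energy is, for both members, the difference between the separate, relaxed molecules of the two sides, left-hand side subtracted from right-hand side; the four numbers rest on the structures optimised at B3LYP-D3(BJ)/def2-SVP; which member has the lower, that is the more negative, reaction energy is said only for differences above 1.0 kcal/mol. At B3LYP-D3(BJ)/def2-SVP the methylsulfonyl member shows a reaction energy of -45.6 kcal/mol, the methyl member one of -42.6 kcal/mol: a difference of 3.0 kcal/mol, and the methylsulfonyl member lies lower. The reaction energies at B3LYP-D3(BJ)/def2-TZVP are -36.3 kcal/mol (the methylsulfonyl member) and -36.4 kcal/mol (the methyl member); neither is named as the lower, since 0.1 kcal/mol is too close to call. The methyl member's reaction energy less the methylsulfonyl member's equals the energy of an exchange on paper, in which the methyl member's reaction runs forwards and the methylsulfonyl member's backwards. Between B3LYP-D3(BJ)/def2-SVP and B3LYP-D3(BJ)/def2-TZVP the shifts in reaction energy are +9.3 kcal/mol for the methylsulfonyl member, +6.2 kcal/mol for the methyl member; the difference reads +3.0 kcal/mol at B3LYP-D3(BJ)/def2-SVP and -0.1 kcal/mol at B3LYP-D3(BJ)/def2-TZVP and so changes by 3.1 kcal/mol. From 4,237 reactions of this class 4,010 pairs were formed and counted: one reaction energy shifts by 7.7 kcal/mol and a pair's difference by 0.4 kcal/mol (median sizes); in eight pairs out of ten the difference changes by 0.9 kcal/mol at most; for the 2,567 pairs that can be ranked at B3LYP-D3(BJ)/def2-SVP, the ranking at B3LYP-D3(BJ)/def2-TZVP is the same in 2,280, reversed in 30 and too close to call in 257; this pair was itself counted for the class. Given a further pair from this class, estimate the difference at B3LYP-D3(BJ)/def2-TZVP by the one at B3LYP-D3(BJ)/def2-SVP; eight times out of ten the two lie within 0.9 kcal/mol; in 2,280 of the 2,567 ranked pairs the lower member stays the same; for a single reaction energy the median shift is 7.7 kcal/mol: at least twice a difference's 0.4 kcal/mol; the accuracy of either level is not what these counts test. Carried over unchanged, this pair's difference would be off by 3.1 kcal/mol, outside the 0.9 kcal/mol allowed; and a ranking is possible at B3LYP-D3(BJ)/def2-SVP (the methylsulfonyl member lower) but not at B3LYP-D3(BJ)/def2-TZVP.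

How often such an estimate holds was counted on some computed cases of the class; for further cases it may hold less often.

B3LYP-D3(BJ)/def2-TZVP puts the reaction energies too high: on the same geometries ωB97M-V/def2-TZVP gives -46.2 kcal/mol for the methylsulfonyl member and -47.2 kcal/mol for the methyl member.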